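`c1coc(N=[C:7]=[N:9]c2ccco2)c1.[O:1]=[CH:6][OH:5]`

How high is the climb when a single step has to carry H5 from O5 to N9 and also join O1 to C7?

Let us put the drawing up: `c1coc(N=[C:7]=[N:9]c2ccco2)c1.[O:1]=[CH:6][OH:5]>>c1coc(/N=[C:7](/[NH:9]c2ccco2)[O:1][CH:6]=[O:5])c1`. As drawn, from left to right, this step is an addition of a carboxylic acid to a carbodiimide over a ring of six, giving the O-acylisourea. Partner A is `[C:7](=Nc1ccco1)=[N:9]c1ccco1`, which bears C7 and N9, and partner B is `[O:1]=[CH:6][OH:5]`, which bears O1, H5, O5 and C6.

On partner A, C7 is double-bonded to N9 and to a second nitrogen, and each nitrogen bears a furan ring. On partner B, H5 sits on O5, and O1 is the carbonyl oxygen, double-bonded to C6. Reading across to the product, we see N9-H5 form, C7-O1 form and O5-H5 break. C6-O5 rises to a double bond, while O1-C6 and N9-C7 each drop to a single bond.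

That leaves us with several open questions. Do the two changes at H5 keep pace with each other? Where does C7-O1 stand at the saddle point? Which partner gives up electrons, and what does it cost to bend each partner into shape?

Before we look at the saddle point, one convention: by bond order is meant the Wiberg bond order in the IAO basis, by charge the IAO charge, at B3LYP-D3(BJ)/def2-SVP. The optimised structure there has lengths of 1.24 Å for N9-H5 and 1.98 Å for C7-O1 and 1.25 Å for O5-H5 at the transition state. Now we ask how far each bond has come. N9-H5 has covered 51% of the way to its product bond order, and O5-H5 has covered 51% of the way to its product bond order. For the remaining new bond, C7-O1 has covered 33% of the way to its product bond order. Following H5 along the whole route, along the path N9-H5 and O5-H5 change together. The three forming and breaking bonds have made 45% of their change in bond order on average at the transition state, and the transition state is central.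

What motion carries the molecules across? We find a single imaginary frequency of 1054i cm-1. O5-H5 makes up 52% of the stretching of the three forming and breaking bonds in the imaginary mode, and N9-H5 makes up 46% of the stretching of the three forming and breaking bonds in the imaginary mode.

Next we turn to the electrons: partner A has given up 0.09 e of charge at the transition state, and partner B has taken up 0.09 e of charge at the transition state. On the orbital side, the gap from the HOMO of partner A to the LUMO of partner B at B3LYP-D3(BJ)/def2-SVP, 5.9 eV, is smaller than the gap from the HOMO of partner B to the LUMO of partner A at B3LYP-D3(BJ)/def2-SVP, 7.2 eV.

Now for the energies, where unless something else is named, barriers are counted from the separated molecules and given in electronic energy, in the gas phase, at ωB97M-V/def2-TZVP//B3LYP-D3(BJ)/def2-SVP. As for the cost of bending, the electronic distortion energy of partner B at B3LYP-D3(BJ)/def2-SVP in the gas phase, 28.0 kcal/mol, is larger than that of partner A, 20.0 kcal/mol. Against that cost we write an electronic interaction energy of -42.0 kcal/mol between the two distorted partners at the transition state at B3LYP-D3(BJ)/def2-SVP in the gas phase.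

So we come back to our opening question. The calculation gives a barrier of 12.5 kcal/mol at ωB97M-V/def2-TZVP//B3LYP-D3(BJ)/def2-SVP in the gas phase, in electronic energy, above the separated molecules. The step ends at a reaction energy of -16.0 kcal/mol at ωB97M-V/def2-TZVP//B3LYP-D3(BJ)/def2-SVP in the gas phase, in electronic energy, between the separate, relaxed molecules of the two sides.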